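Let us put one question on the board: at the saddle point, which of the new carbon-carbon bonds is the shorter one? Here is the step in front of us: `c1(ccc(cc1)C(=O)N[C@@H](CO)C(NO)=O)-[c:7]1[n:2][n:1][c:9](C)[n:6][n:11]1.[CH:5](=[CH2:3])OC>>[N:1]1=[N:2][C@@:7]2(c3ccc(cc3)C(N[C@@H](CO)C(NO)=O)=O)[N:11]=[N:6][C@:9]1(C)[C@@H:5](OC)[CH2:3]2`. In kind, the step is a cycloaddition of an alkene to a tetrazine, as far as the bicycle that still holds nitrogen.

We read the drawing slowly. In the ring of the substrate, C9 carries a methyl group, and C7 carries a benzene ring that bears the amide side chain. In the methyl vinyl ether, C5 carries the methoxy group and C3 is a methylene carbon. The new bonds are C7-C3 and C9-C5, so the methoxy-bearing carbon goes to the ring carbon with the methyl group, and the methylene carbon goes to the ring carbon with the benzene ring.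

What else has to change? C3-C5 falls to a single bond. Around the ring, N2-C7, C7-N11, C9-N1 and C9-N6 each drop to a single bond, and N1-N2 and N11-N6 each rise to a double bond.

That gives us our questions. Do the new bonds have one length at the transition state, or two? Do the ring bonds at C7 differ from those at C9? Which partner gives up charge? What is the barrier, and where does the step stop? Energies and coordinates were obtained with a neural network potential, OrbMol v2. The potential was built to copy ωB97M-V with def2-TZVPD. A small network trained on like steps at the potential's target DFT level corrected geometries and energies alike.

We look at the transition state. C7-C3 at the saddle, 1.99 Å, is shorter than C9-C5, 2.20 Å. Beside that picture we set the product, with a C7-C3 separation of 1.55 Å at the product end and C9-C5 measuring 1.56 Å at the path's end.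

Now the character of the bonds, and for this, bond orders (Wiberg) and charges were taken from GFN2-xTB. The new bonds show C7-C3 with a bond order of 0.42 at the saddle point and C9-C5 with a bond order of 0.26. Between the alkene carbons we find C3-C5 with a bond order of 1.43. Around C7 the ring has N2-C7 with a bond order of 1.19 and C7-N11 with a bond order of 1.17. Around C9 it has C9-N1 with a bond order of 1.24 and C9-N6 with a bond order of 1.24. The nitrogen pairs show N1-N2 with a bond order of 1.54 and N11-N6 with a bond order of 1.56.

And the charge between the partners? The methyl vinyl ether has given up electron density at the saddle point, and the substrate has taken up electron density at the saddle point.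

We turn to the energy: values are gas-phase electronic energy, measured from the complex of both partners.

How high is the saddle point? The computation yields an activation barrier of 22.1 kcal/mol. And where does the step stop? On the product side we find a reaction energy of -10.2 kcal/mol between the path's two minima. One arrangement and conformer of the partners was followed, and a lower one may exist.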